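What does the transition state of this step look like, and how high is its barrier? Let us read the drawing together: `c1cc(c(cc1Cl)Cl)-c1cc(C[OH:3])on1.c1cc(cc[n+:7]1[C:9](C)=O)N(C)C.[O-:5][C:8](=O)C>>c1cc(cc(Cl)c1-c1cc(on1)C[O:3][C:9](=O)C)Cl.[OH:5][C:8](=O)C.[n:7]1ccc(N(C)C)cc1`.

Take the groups around the named atoms. In the substrate, O3 bears H3 and sits on a methylene group. That methylene group stands on a five-membered ring with one oxygen and one nitrogen, and this ring bears a dichlorophenyl group. In the acetyl dimethylaminopyridinium, C9 is the carbonyl carbon of the acetyl group, and it is bonded to N7, the positively charged ring nitrogen. That ring carries a dimethylamino group. In the acetate, O5 is the negatively charged oxygen on C8.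

Comparing the two sides, O3-C9 and H3-O5 must form, while C9-N7 and O3-H3 must break. The drawing shows an acyl transfer from an acyl pyridinium ion to an alcohol, with a carboxylate taking the proton.

What would one reason from the structures alone? The forecaster was shown the drawings, the changing bonds, the method and the questions, and no number. The forecaster judged acetate a strong base. The forecaster assumed that the electron-poor ring would make the hydroxyl proton more acidic. H3 should therefore sit largely on O5 in the transition structure. The forecaster thought C9-N7 long and weak in the reactant. The neutral aminopyridine should be an excellent leaving group. C9 should be pyramidalised at the transition state, and C9-N7 should be stretched beyond its length in the reactant. The forecaster reasoned that acetate would lie against the cation in the reactant. Much of the electrostatic driving force should be spent there. The barrier should pay for reorganising that pair and for pyramidalising C9.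

Now the calculated geometries. Two distances describe the bonds that must break: a C9-N7 distance of 1.45 Å in the path's first minimum and an O3-H3 distance of 1.01 Å at the reactant end. Next comes 2.14 Å for O3-C9 and 1.07 Å for H3-O5 and 1.50 Å for C9-N7 and 1.41 Å for O3-H3 at the saddle. Concerning the proton, the guess of 1.12 Å for H3-O5 is 0.05 Å longer than the calculated value. The forecast of 1.75 Å for C9-N7 is 0.25 Å longer than the calculated value.

Bond orders give a second view of the same structure. The Wiberg bond orders were computed with GFN2-xTB. The bonds to C9 show O3-C9 with a bond order of 0.24 in the transition state and C9-N7 with a bond order of 0.87. The bonds to H3 show H3-O5 with a bond order of 0.62 and O3-H3 with a bond order of 0.21. The newly made bonds show O3-C9 measuring 1.37 Å at the product end and an H3-O5 distance of 0.97 Å at the path's product end.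

That leaves the energy. The energies and geometries were taken from a neural network potential, OrbMol v2. The potential aims to copy ωB97M-V/def2-TZVPD. A small network taught on like steps at the potential's target DFT level adjusted the electronic energies and left the geometries unchanged. The measure is gas-phase electronic energy, from the starting minimum; at the reactant end the molecules lie together as a single complex. The calculation puts this step at an activation barrier of 9.5 kcal/mol. The blind guess of 10.0 kcal/mol for the barrier lies 0.5 kcal/mol over the calculated value. The step as a whole has a -10.8 kcal/mol reaction energy, between the minima at either end, where the products stay together as one complex. The start is one located arrangement of the partners, in one conformer, which need not be the lowest. Electronic energies hold no zero-point energy, and a hydrogen moves in this step. At the end of this path the pyridine has left the carbon; a shallow tetrahedral adduct on the way is not ruled out at the reference level.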